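Reactant end of the path, no bond touched yet, everything as drawn: `C[S@@:7]([CH2:2][C:5](C1CCC1)=[CH2:4])=[O:8]>>C[S:7][O:8][CH2:4][C:5](C1CCC1)=[CH2:2]`.

As drawn, from left to right, this step is a [2,3]-sigmatropic rearrangement of an allylic sulfoxide or selenoxide (the Mislow-Evans type).

Notes on the left side, atom by atom, with the labels in view: `C[S@@:7]([CH2:2][C:5](C1CCC1)=[CH2:4])=[O:8]`. Sulfur S7 carries three groups: a methyl group, the oxygen O8 on a double bond as drawn, and the methylene carbon C2. C2 holds two hydrogens and links S7 to C5. C5 is an alkene carbon. It bears a cyclobutyl group, a ring of four carbons tied on through one of them, and it is double-bonded to C4, a terminal methylene with two hydrogens. S7 is drawn with a stereo mark here. O8 and C4 share no bond in this molecule; they sit at the two ends of the chain O8, S7, C2, C5, C4.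

Now the right side: `C[S:7][O:8][CH2:4][C:5](C1CCC1)=[CH2:2]`. S7 keeps its methyl group and has a single bond to O8. O8 has a single bond to C4, and C4 a single bond to C5. C5 keeps the cyclobutyl group and has a double bond to C2, which is now the terminal methylene. S7 carries no stereo mark in this drawing. The sulfur is now attached to carbon through its methyl group alone, and the oxygen links it to the allyl unit.

Reading the changes off the two drawings: C4-O8 forms. C2-S7 breaks. Those are the one bond made and the one bond lost outright. C5-C2 rises to a double bond, C4-C5 drops to a single bond, and S7-O8 drops to a single bond.

What the reacting atoms bear: on S7 the methyl group, on C5 the cyclobutyl group, and on the two ends of the allyl unit, C2 and C4, hydrogens alone. O8 carries nothing else. No bond to the methyl group or to the cyclobutyl group is on the list of changes. At the saddle point the reacting atoms S7, O8, C4, C5 and C2 form a ring of five atoms.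

How far a bond has come means the share that it has made of its change in Wiberg bond order between the path's two ends; energies are electronic, at B3LYP-D3(BJ)/def2-SVP, in the gas phase, counted from the minimum at the reactant end of the path. 14.0 kcal/mol is the barrier, -9.4 kcal/mol the reaction energy. At the saddle point C4-O8 measures 2.11 Å (bond order 0.34) and C2-S7 measures 2.49 Å (bond order 0.35).

The 96 steps of its class, computed alike, have a median of 45% for how far the two forming and breaking bonds have come at the saddle point, and eight of ten lie between 39% and 49%; here it is 46% on the mean: this step lies inside that span. These steps split at their median reaction energy, -10.2 kcal/mol: the more downhill half has its saddle points at a median of 43%, the other half at 47%: in this class the bonds have come less far at the saddle points of the more downhill steps; this step is of the less downhill half. The 154 classes computed alike, cut in three by their median reaction energies: in the most downhill third (-108.0 kcal/mol to -35.0 kcal/mol) the classes' saddle points lie at a median of 26%, in the middle third at 39%, in the third at the uphill end (-10.0 kcal/mol to +38.3 kcal/mol) at 51%; this step's class, at -10.2 kcal/mol, is of the middle third; for related steps textbooks know this direction, the more downhill the earlier the saddle point, as the Hammond postulate. Within 6 points of the median of this step's class: there lie eight of ten or more of its steps, and so much a next step of the class has to allow for; less far the more downhill that next step is. A basis as small as def2-SVP describes oxidised sulfur poorly. With the geometries unchanged, a better level, ωB97M-V/def2-TZVP, gives this step a barrier of 27.4 kcal/mol and a reaction energy of +1.5 kcal/mol. At ωB97M-V/def2-TZVP the median reaction energy for this step's class would be about -1 kcal/mol in place of -10.2 kcal/mol. In solution an allylic sulfoxide is as a rule more stable than its sulfenate, so that rearrangement usually runs slightly uphill.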